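`C[Si:9](C)(C)[C:3](C1CCC1)=[O:6]`

Si9-O6 has to form and Si9-C3 has to break in `C[Si:9](C)(C)[C:3](C1CCC1)=[O:6]>>C[Si:9](C)(C)[O:6][C:3]C1CCC1`. Read from the left, Si9 carries three methyl groups and is joined to C3, and C3 carries the ring and a double bond to O6. Read from the right, Si9 is joined to O6 and O6 to C3, so oxygen now stands between silicon and carbon. C3 is drawn there with two bonds alone, one to O6 and one to the ring. C3-O6 drops to a single bond. Si9 has to pass from C3 to O6, the two atoms of one and the same double bond. Si9 keeps its three methyl groups on both sides and C3 keeps the ring, so the drawn change is confined to the three atoms Si9, C3 and O6. Both sides are neutral, with no formal charge drawn.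

The step drawn here, read from left to right, is a 1,2-shift of silicon from carbon to oxygen in an acylsilane.

Three things are left open by the drawing: the distances along the way, the height of the climb, and the energy of the whole step. In all that comes, barriers are counted from the minimum at the reactant end of the path; unless something else is named they are given in electronic energy, in the gas phase, at B3LYP-D3(BJ)/def2-SVP. As for the bonds, by bond order is meant the Wiberg bond order in the IAO basis, by charge the IAO charge. The path has a single stage.

Take Si9 with its two neighbours, O6 and C3. How far does Si9 stand from each of them at the opening of the path? At 3% of the stretch of the path in which the bonds change the electronic energy at B3LYP-D3(BJ)/def2-SVP in the gas phase is 27.2 kcal/mol above the minimum at the reactant end of the path, with Si9-O6 at 2.22 Å (bond order 0.11), Si9-C3 at 1.94 Å (0.78).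

Where does the transition state lie on that stretch? The transition state lies at 42% of the stretch of the path in which the bonds change.

How much of the change in Si9-O6 and Si9-C3 has taken place at that point? The two forming and breaking bonds have made 53% of their change in bond order at the transition state, on average: by that measure (under 40% early, over 60% late) it is central; where it lies on the way, in per cent of the stretch, is another measure.

How high is the transition state? The calculation finds a barrier in electronic energy above the minimum at the reactant end of the path at B3LYP-D3(BJ)/def2-SVP in the gas phase that comes to 37.2 kcal/mol. Beside it stands a barrier in electronic energy above the minimum at the reactant end of the path at ωB97M-V/def2-TZVP//B3LYP-D3(BJ)/def2-SVP in the gas phase that comes to 30.0 kcal/mol.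

Next in view are Si9-O6 and Si9-C3 once more. At 50% of the stretch of the path in which the bonds change the electronic energy at B3LYP-D3(BJ)/def2-SVP in the gas phase is 37.0 kcal/mol above the minimum at the reactant end of the path, with Si9-O6 at 1.83 Å (bond order 0.47), Si9-C3 at 2.11 Å (0.39). At 50% of that stretch the path is not yet at its end: the energy there lies 6.3 kcal/mol above the minimum at the product end of the path. The whole step carries a reaction energy of 30.7 kcal/mol in electronic energy between the minima at the two ends of the path at B3LYP-D3(BJ)/def2-SVP in the gas phase.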